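`NC(=O)c1nn(COCCO)c(-[c:6]2nn[nH:8][c:4]2-[c:3]2[c:2](C(F)(F)F)ccc[cH:7]2)[n:5]1`
Start at the amide end of case A. The amide sits on a triazole ring, a ring nitrogen carries an ether chain ending in an alcohol, and N5 is another atom of that ring. From there a bond leads to a second triazole, whose C4 is bonded to C3 of a benzene ring, and that bond is the axis to watch. Around C4-C3 of case A, C6 bears an aryl ring, N8 bears a hydrogen, C2 bears a trifluoromethyl group and C7 bears a hydrogen. Going through the plane brings C6 of case A past C7 and N8 past C2.

`O=c1c[cH:12][n:11](-[c:13]2[c:9](C(F)(F)F)cc([N+](=O)[O-])c[cH:14]2)[c:16]2[cH:10]cn(Cc3ccc(Cl)cc3)c(=O)c12`
Case B I read from the chlorine end. The chlorine sits on a benzene ring, a methylene links that ring to the nitrogen of a pyridone, and this pyridone is fused to a second pyridone. N11 of the second pyridone is bonded to C13 of a benzene ring with a nitro group, which puts a nitrogen at one end of the axis. H10 sits on the carbon next to C16. Of the four atoms beside the axis of case B, C12 bears a hydrogen, C16 belongs to a fused ring, C14 bears a hydrogen and C9 bears a trifluoromethyl group. Going through the plane brings C16 of case B past C14 and C12 past C9.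

`CCN1C(=O)OC(C)(C)c2c[c:22](C)[c:18](-[c:24]3[c:21]([O:20]C(F)(F)F)ccc(/C=C/C(=O)O)[cH:23]3)[cH:19]c21`
Case C reads best from the acid end. A carboxylic acid leads along an alkene to a benzene ring, and C24 of that ring is bonded to C18 of a second benzene ring. This second ring is fused to a cyclic carbamate with an ethyl group on its nitrogen and two methyl groups on one carbon. Around C24-C18 of case C, C22 bears a methyl group, C19 bears a hydrogen, C21 bears an ether oxygen and C23 bears a hydrogen. O20 carries a trifluoromethyl group, and H19 sits on C19. In the flat form of case C C21 lines up with C19, and C23 with C22.

Worth keeping in mind: case A and case C have carbon at both ends of the axis. The step, each time, is the passage of two joined aromatic rings through one plane. More than the nearest groups differs between them. How do the barriers rank, and which axis costs the most to cross?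

Time to go through the energies case by case. Energies are electronic, for the gas phase, and a barrier counts from the starting minimum. In place of DFT stands OrbMol v2, a neural network potential whose teacher was ωB97M-V/def2-TZVPD; each barrier comes from one starting conformer only.

The calculation gives a climb of 6.6 kcal/mol to the saddle point for case A. Start and end of case A differ by 0.9 kcal/mol and count as level. The angle between the two ring planes of case A moves from about 55° through 1° at the top of the barrier to about 55°. N5···H7 of case A at 2.13 Å is the closest contact on its side at the top of the barrier.

Next on my list comes a 13.5 kcal/mol barrier for case C. Start and end of case C differ by 0.7 kcal/mol and count as level. The twist of one ring against the other of case C moves from about 65° through 2° at the top of the barrier to about 70°. The nearest approach on that side of case C is O20···H19 at 1.99 Å.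

The last entry is a saddle point 22.8 kcal/mol above the start for case B. The two minima of case B lie 0.2 kcal/mol apart, too little to call one the lower. The twist about N11-C13 of case B is about 85° in the starting form, 14° at the top of the barrier and about 85° in the final form. At the top of the barrier H10···H14 of case B is down to 1.91 Å.

In each case one way over the top was computed, and others may exist. The barriers rise in the order case A, case C, case B.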